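`C[C:1](=O)[CH:8](C)[CH2:4][C:5](N)=O`

Three bonds among four labelled carbons carry this fragmentation: C5-C1 forms, while C8-C1 breaks and C4-C5 breaks. The fourth contact among the reacting atoms, C8-C4, rises to a double bond. The reactant is `C[C:1](=O)[CH:8](C)[CH2:4][C:5](N)=O`, a chain in which the acetyl carbon C1 is attached to C8, C8 is attached to the methylene carbon C4, and C4 is attached to the amide carbon C5. C8 also bears a methyl group. The products are the alkene `C[CH:8]=[CH2:4]`, which keeps C8 and C4, and `C[C:1](=O)[C:5](N)=O`, in which the two carbonyl carbons C1 and C5 are directly joined. In the transition state the reacting atoms form a ring of four atoms, namely C1, C8, C4 and C5.

The drawn structures fix what has to change and leave several matters open. Where on the path does the transition state lie? Do the two breaking bonds give way one after the other, and if so, in which order? How high is the barrier for an exchange of this kind within a four-membered ring? These questions are taken up by following the computed path from the reactant end to the product end.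

Two conventions are needed for that. On bonding, the bond orders are of Wiberg's kind, in the IAO basis. On energies, energies are given in electronic energy at B3LYP-D3(BJ)/def2-SVP in the gas phase, unless something else is named, and a barrier is counted from the minimum at the reactant end of the path.

The place to begin is the start of the stretch, with attention on the distance between the two carbonyl carbons and on the two bonds that tie each of them to the future alkene. In the calculation, 2% into the stretch of the path in which the bonds change, the electronic energy at B3LYP-D3(BJ)/def2-SVP in the gas phase stands at 37.9 kcal/mol above the minimum at the reactant end of the path; C5-C1 is 2.39 Å long (bond order 0.04), C8-C1 is 1.50 Å long (0.96), C4-C5 is 1.81 Å long (0.83).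

The next matter is the position of the saddle point: the transition state comes at 50% of the stretch of the path in which the bonds change. By the same measure, judged by how far the bond changes have come, the transition state is central. The top of the path corresponds to a barrier of 84.6 kcal/mol in electronic energy above the minimum at the reactant end of the path at B3LYP-D3(BJ)/def2-SVP in the gas phase. A single-point treatment on the same geometries yields a barrier of 88.0 kcal/mol in electronic energy above the minimum at the reactant end of the path at ωB97M-V/def2-TZVP//B3LYP-D3(BJ)/def2-SVP in the gas phase.

Beyond the saddle point the same three contacts are worth inspecting again, now on the product side, where the alkene fragment and the joined carbonyl fragment are separating. There, 74% into the stretch of the path in which the bonds change, the electronic energy at B3LYP-D3(BJ)/def2-SVP in the gas phase stands at 66.0 kcal/mol above the minimum at the reactant end of the path; C5-C1 is 1.69 Å long (bond order 0.75), C8-C1 is 2.04 Å long (0.24), C4-C5 is 2.36 Å long (0.04).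

What remains is the sequence of the two cleavages. The computed bond orders allow a statement for this pair, and only for this pair; how C5-C1 is placed relative to either cleavage is left open in this discussion. For the character of the path as a whole, along the path the bonds change in one stage. As for the two bonds that tie C1 and C5 to the departing alkene, along the path C4-C5 changes before C8-C1.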